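Reaction notes, start with what hangs on the reacting atoms. On one partner, `COC(=O)C[C:5]#[N+:7][S-:2]`, C5 carries a methylene group, and that methylene carries a methyl ester, so the ester carbonyl is one carbon away from C5. C5 has a triple bond to N7. N7 bears the formal positive charge and is bonded to S2, which bears the formal negative charge and has no other substituent. So the reacting chain is C5, N7, S2, with the ester arm at its carbon end.

The other partner, `c1cc([C:6]#[CH:3])ccn1`, is an ethynylpyridine. Its pyridine is a six-membered ring with one nitrogen, and the triple bond is attached at the ring carbon opposite that nitrogen. C6 is the substituted end of the triple bond and carries the pyridine ring. C3 is the terminal end and carries a hydrogen.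

Whole reaction for reference: `COC(=O)C[C:5]#[N+:7][S-:2].c1cc([C:6]#[CH:3])ccn1>>COC(=O)C[c:5]1[n:7][s:2][cH:3][c:6]1-c1ccncc1`.

Two bonds form: C5-C6 joins the carbon end of the chain to the substituted alkyne carbon, and S2-C3 joins the sulfur end to the terminal carbon. C5-N7 and C6-C3, both drawn as triple bonds in the reactants, end up as ring bonds of the product.

The product `COC(=O)C[c:5]1[n:7][s:2][cH:3][c:6]1-c1ccncc1` is an isothiazole, a five-membered ring with sulfur and nitrogen next to each other. Going round it: C5, N7, S2, C3, C6, then back to C5. Everything stays where the new connections put it. The methylene with its methyl ester sits on C5, next to N7. The pyridine ring sits on C6, next to C5, so the two substituents occupy neighbouring ring carbons. C3 keeps its hydrogen and lies between S2 and C6.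

For this reaction's class there is a card, counted over 59 reactions that we computed ourselves; as drawn, each is a 1,3-dipolar cycloaddition of a nitrile sulfide to an alkyne, and each has a path that joins its two ends; all of them are computed here along the path that bonds the substituted carbon of the alkyne to the carbon end of the dipole, and vary in the group on the nitrile sulfide's carbon and in the group on the triple bond; this reaction, of which the same holds, is not among them. At ωB97M-V/def2-TZVP//B3LYP-D3(BJ)/def2-SVP in the gas phase, all energies are electronic; a barrier counts from the separated molecules. From 5.0 kcal/mol to 13.3 kcal/mol run the middle eight tenths of the card's barriers; their median, 6.8 kcal/mol, is what the card estimates for this reaction. How far such an estimate carries, the members show: left out in turn and given the median of the others, they are missed by 3.2 kcal/mol on the mean; for 37% of them the estimate lies within two kcal/mol. This reaction's barrier from the calculation itself is 6.5 kcal/mol. Against the card's middle eight tenths this barrier lies inside the span. The estimate came out 0.3 kcal/mol too high, a miss smaller than the card's mean error of 3.2 kcal/mol. At the saddle point, for C5-C6 eight of ten of the card's reactions have 2.31 Å to 2.45 Å; their median, the estimate, is 2.40 Å, and the calculation gives 2.39 Å, 0.01 Å from it; for S2-C3 eight of ten of the card's reactions have 2.55 Å to 2.75 Å; their median, the estimate, is 2.65 Å, and the calculation gives 2.57 Å, 0.08 Å from it. Of the two forming bonds, estimate and calculation have the same one as the longer: S2-C3. As judged by how far its bonds have changed, the saddle point is early.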